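`FC(F)(F)[C:3]([CH:9]=[CH2:8])=[O:2].C1CO[CH:6]=[CH:1]C1>>FC(F)(F)[C:3]1=[CH:9][CH2:8][C@H:1]2CCCO[C@H:6]2[O:2]1`

`[CH2:8]=[CH:9][CH:3]=[O:2].C1CO[CH:6]=[CH:1]C1>>C1CO[C@H:6]2[O:2][CH:3]=[CH:9][CH2:8][C@H:1]2C1`

Read from left to right, both reactions drawn here are of one class: each is a hetero-Diels-Alder reaction of a heterodiene with an alkene.

In the trifluoroacetyl member and the formyl member alike, the alkene is dihydropyran, a six-membered ring of five carbons and one oxygen, with C6 of its C1-C6 double bond attached to the ring oxygen. The heterodiene in each is the four-atom chain O2, C3, C9, C8, which holds a carbon-oxygen double bond and a carbon-carbon double bond joined through C9-C3. It is trifluoromethyl vinyl ketone in the trifluoroacetyl member and propenal in the formyl member. Two bonds form in each reaction, C8-C1 and O2-C6, and no bond breaks. C1-C6, C3-O2 and C8-C9 each drop to a single bond, and C9-C3 rises to a double bond. The one change lies in the group on C9, which is trifluoroacetyl in one member and formyl in the other: C3 bears a trifluoromethyl group in the first and a hydrogen in the second. C3 forms no new bond; it stands next to O2, which does. Each product is a fused bicycle: a new six-membered ring of O2, C3, C9, C8, C1 and C6, with its double bond at C9-C3, shares the C1-C6 bond with the saturated ring from dihydropyran, and C6 is bonded to two oxygens.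

Gaps of 1.0 kcal/mol or less are left uncalled; for either member a barrier is the height above the separated molecules; the barriers are given in electronic energy, in the gas phase; the geometries come from B3LYP-D3(BJ)/def2-SVP for both levels. At B3LYP-D3(BJ)/def2-SVP one finds a barrier of 9.6 kcal/mol for the trifluoroacetyl member and of 17.0 kcal/mol for the formyl member, a gap of 7.4 kcal/mol with the trifluoroacetyl member as the lower. For the trifluoroacetyl member the barrier at ωB97M-V/def2-TZVP is 17.1 kcal/mol, for the formyl member it is 23.7 kcal/mol; the trifluoroacetyl member's is the lower by 6.6 kcal/mol. Between B3LYP-D3(BJ)/def2-SVP and ωB97M-V/def2-TZVP the two barriers move by +7.5 kcal/mol (the trifluoroacetyl member) and +6.7 kcal/mol (the formyl member): the gap (the formyl member's barrier less the trifluoroacetyl member's) goes from +7.4 kcal/mol to +6.6 kcal/mol and so moves by 0.8 kcal/mol. Among 110 counted pairs that 138 reactions of the class form, a gap moves by 0.3 kcal/mol in the median where a barrier moves by 7.1 kcal/mol (sizes alone), and by 0.5 kcal/mol or less in eight pairs of ten; counted over the 65 pairs whose gap is called at B3LYP-D3(BJ)/def2-SVP: the same order at ωB97M-V/def2-TZVP in 60, the other order in none, too close to call in 5; this pair is one of those counted. For a further pair of this class, the gap at B3LYP-D3(BJ)/def2-SVP stands for the gap at ωB97M-V/def2-TZVP, give or take 0.5 kcal/mol in eight cases of ten; a single barrier is another matter: its median move, 7.1 kcal/mol, is at least twice the gap's, 0.3 kcal/mol; the 0.5 kcal/mol comes from the spread of the gaps' moves and says nothing of the error of either level. The gap of this pair moves by 0.8 kcal/mol, which lies beyond the 0.5 kcal/mol that covers eight cases of ten; the trifluoroacetyl member has the lower barrier at B3LYP-D3(BJ)/def2-SVP and at ωB97M-V/def2-TZVP alike: the order holds.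

How often such an estimate holds was counted on some computed cases of the class; for further cases it may hold less often.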